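Notes to self on the hydrogen shift in `C=C(/C=C\C)Oc1ccccc1`. What the forecaster could see: the two drawn structures, the list of bonds that change, the method and the medium. What it could not see: any energy, any length, any bond order from the calculation.

The labelled reaction is `c1ccc(O[C:8](=[CH2:2])/[CH:3]=[CH:9]\[CH3:5])cc1>>c1ccc(O/[C:8]([CH3:2])=[CH:3]/[CH:9]=[CH2:5])cc1`. Reading it off the drawing: the chain runs C2, C8, C3, C9, C5, with the phenoxy oxygen attached to C8. H5 starts on the methyl carbon C5 and ends on the methylene carbon C2. H5-C5 breaks and H5-C2 forms. The double bonds move along the chain: C8-C2 drops to a single bond, C3-C8 rises to a double bond, C9-C3 drops to a single bond, and C5-C9 rises to a double bond. The product is `C=C/C=C(\C)Oc1ccccc1`.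

Now the forecast. The forecaster pictured a pericyclic hydrogen shift along the chain, with the hydrogen expected to sit roughly midway between the two end carbons. It reasoned that the phenoxy group is at neither end of the transfer, so its effect on the two bonds to hydrogen should be small. The forecaster judged the electronic demands at the two ends to be close to equal, one being a methyl that gives up a hydrogen and the other a methylene that takes one. For the barrier, the forecaster argued that a bond from carbon to hydrogen has to be partly broken while the chain closes up into a cycle, which should make the climb costly. It thought that the oxygen substituent and the gain in conjugation would take something off that cost. The forecaster assumed a product somewhat more stable than the reactant, and it expected the breaking bond to be the shorter of the two at the saddle point. For the overall position, its guess was central.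

On to the computed geometry. H5 begins bonded to the methyl carbon, with H5-C5 at 1.10 Å at the reactant end of the path. The optimised saddle point has H5-C5 at 1.44 Å at the transition state. For this breaking bond, the forecast of 1.42 Å for H5-C5 came out 0.02 Å too short, which counts as a hit. The other contact of H5 comes out as H5-C2 at 1.44 Å. The forecast of 1.46 Å for H5-C2 came out 0.02 Å too long, which counts as a hit.

Next question: how far has each bond come? A convention to fix beforehand: the bond orders are of Wiberg's kind, in the IAO basis and the charges are IAO charges, at B3LYP-D3(BJ)/def2-SVP. By that count, H5-C5 has covered 52% of the way to its product bond order at the transition state, and H5-C2 has covered 49% of the way to its product bond order. Also worth noting for later, on average the two forming and breaking bonds stand at 50% of their change in bond order. As to where the saddle point lies, the blind forecast that the transition state would be central holds: the saddle point is central.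

That leaves the height of the climb. The convention for energies: barriers are counted from the minimum at the reactant end of the path; unless something else is named they are given in free energy (low modes after Grimme, 1 M), in the gas phase, at B3LYP-D3(BJ)/def2-TZVP//B3LYP-D3(BJ)/def2-SVP. The calculation gives a barrier of 32.9 kcal/mol in free energy (low modes after Grimme, 1 M) above the minimum at the reactant end of the path at B3LYP-D3(BJ)/def2-TZVP//B3LYP-D3(BJ)/def2-SVP in the gas phase. Set against this number, the blind forecast of 34.0 kcal/mol for the barrier in free energy (low modes after Grimme, 1 M) above the minimum at the reactant end of the path at B3LYP-D3(BJ)/def2-TZVP//B3LYP-D3(BJ)/def2-SVP in the gas phase came out 1.1 kcal/mol too high, which counts as a hit.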